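`CC(C)C[C@@:3]1([O:9]C)[N:5]=[N:6]1`

A methoxy group and an isobutyl group sit on one ring carbon, C3, in the reaction as drawn: `CC(C)C[C@@:3]1([O:9]C)[N:5]=[N:6]1>>CC(C)C[C:3][O:9]C.[N:5]#[N:6]`. As drawn, from left to right, this step is a loss of dinitrogen from a diazirine to a carbene.

What does C3 hold in the reactant? It has four neighbours: O9 of the methoxy group, the methylene carbon of the isobutyl group, and the two ring nitrogens N5 and N6. It bears no hydrogen.

What is the ring? It has three atoms, one carbon and two nitrogens. N5 and N6 are joined by a double bond as drawn, and each is joined to C3 by a single bond. Neither nitrogen carries a substituent.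

What lies beyond the atoms next to C3? O9 carries one methyl group. The methylene carbon leads on to a carbon with two methyl groups. This carbon chain is drawn the same on both sides of the arrow.

Which bonds change? C3-N5 breaks and C3-N6 breaks, and no bond forms as drawn. N5-N6 is drawn double in the reactant and triple in the product. The link from C3 to O9 is drawn single on both sides.

What stands on the right of the arrow? There are two separate molecules: dinitrogen, made of N5 and N6, and an open-chain carbene in which C3 has two neighbours, O9 and the methylene carbon.

Electronic energies in the gas phase, barriers from the reactant at its lowest located minimum; both levels on geometries from B3LYP-D3(BJ)/def2-SVP. This step's barrier is 28.1 kcal/mol at B3LYP-D3(BJ)/def2-SVP and 29.8 kcal/mol at ωB97M-V/def2-TZVP: it moves by +1.7 kcal/mol. The 53 steps of its class computed alike show +1.5 kcal/mol in the median for that change, eight of ten between -0.2 kcal/mol and +2.6 kcal/mol: this step lies inside that span. What to allow for on a next step of this class computed alike: 1.7 kcal/mol around the barrier at B3LYP-D3(BJ)/def2-SVP with the class's median added, as in eight of ten or more of these steps. For this step the sum is 29.6 kcal/mol and the barrier at ωB97M-V/def2-TZVP 29.8 kcal/mol: 0.2 kcal/mol apart, within the allowance; with nothing added the two barriers lie 1.7 kcal/mol apart; this step is one of the 53 steps counted.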